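Here are the bonds to watch in `C/[CH:5]=[N+:4]1/CCC(=O)[N-:6]1.C/[CH:2]=[N:1]/C>>C[C@H:5]1[N:4]2CCC(=O)[N:6]2[C@@H:2](C)[N:1]1C`: C5-N1 and N6-C2 are the two that form. Which bonds break? Look at the drawing and you find that none comes apart completely. C5-N4 drops to a single bond, and N1-C2 drops to a single bond. The imine carbon C2 ends up joined to N6, and its nitrogen N1 ends up joined to C5. The step drawn here, read from left to right, is a 1,3-dipolar cycloaddition of an azomethine imine to an imine.

You now have the structures in front of you, and the questions are simple ones. How high is the barrier of this step? In which kind of energy do you quote it? And from what starting point do you count it? One saddle point carries several correct numbers. Let us settle the convention: the level is ωB97M-V/def2-TZVP//B3LYP-D3(BJ)/def2-SVP in the gas phase, the energies are given in electronic energy and a barrier is counted from the separated molecules, unless something else is named.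

The exo transition state has a barrier of 11.8 kcal/mol in electronic energy above the separated molecules at ωB97M-V/def2-TZVP//B3LYP-D3(BJ)/def2-SVP in the gas phase. That is our bare starting figure. What happens as you walk through the kinds of energy? Zero-point energy is the next stop, and there you meet a barrier of 14.0 kcal/mol in electronic energy with zero-point energy above the separated molecules at ωB97M-V/def2-TZVP//B3LYP-D3(BJ)/def2-SVP in the gas phase. Enthalpy is the stop behind it, with a barrier of 13.0 kcal/mol in enthalpy above the separated molecules at ωB97M-V/def2-TZVP//B3LYP-D3(BJ)/def2-SVP in the gas phase. Now for the quantity that enters a rate. This quantity is the difference between the transition state and its starting point, taken at a given temperature and pressure, and it stands in the exponent of the rate expression. The plain harmonic treatment brings you to a barrier of 28.0 kcal/mol in free energy (harmonic, 1 atm) above the separated molecules at ωB97M-V/def2-TZVP//B3LYP-D3(BJ)/def2-SVP in the gas phase. What about the low modes? Treated after Grimme, they give you a barrier of 28.0 kcal/mol in free energy (low modes after Grimme, 1 atm) above the separated molecules at ωB97M-V/def2-TZVP//B3LYP-D3(BJ)/def2-SVP in the gas phase. And the standard state? With the other standard state you have a barrier of 26.1 kcal/mol in free energy (low modes after Grimme, 1 M) above the separated molecules at ωB97M-V/def2-TZVP//B3LYP-D3(BJ)/def2-SVP in the gas phase.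

All of these counts began at the separated molecules. Where else can you begin? The two partners also form a complex, a minimum at the reactant end of the path. The count from that minimum shows a barrier of 18.9 kcal/mol in electronic energy above the complex of the two partners at ωB97M-V/def2-TZVP//B3LYP-D3(BJ)/def2-SVP in the gas phase. The free-energy count from there shows a barrier of 22.2 kcal/mol in free energy (low modes after Grimme, 1 atm) above the complex of the two partners at ωB97M-V/def2-TZVP//B3LYP-D3(BJ)/def2-SVP in the gas phase. How far apart do the two zeros lie? Counted from the complex of the two partners the barrier in electronic energy at B3LYP-D3(BJ)/def2-SVP in the gas phase is 9.5 kcal/mol higher than counted from the separated molecules. One caution: in a basis of this size each partner borrows the other's basis functions once the two are close, which lowers the complex and the transition state by a few kcal/mol against the separated molecules (basis-set superposition).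

Where does the step lead? The path ends with a reaction energy of -17.5 kcal/mol in electronic energy between the minima at the two ends of the path at B3LYP-D3(BJ)/def2-SVP in the gas phase. The step has a reaction energy of -21.9 kcal/mol in electronic energy between the minima at the two ends of the path at ωB97M-V/def2-TZVP//B3LYP-D3(BJ)/def2-SVP in the gas phase.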